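Exam question: which number is "the barrier" of the step `O=S(Nc1cc2/C(=N/NC3NCCN=3)CC(c2cc1)(C)C)(=O)c1n2ccsc2n[c:3]1[Cl:5].C1[NH:8]CCC1>>c12n(ccs1)c(S(=O)(Nc1ccc3c(c1)/C(=N/NC1NCCN=1)CC3(C)C)=O)[c:3]([NH+:8]1CCCC1)n2.[Cl-:5]`?

As drawn, C3 is a ring carbon that bears Cl5. Its ring neighbours are a ring nitrogen and the carbon that carries the sulfonamide group. N8 of the pyrrolidine bears one hydrogen and two ring methylene groups. In the product N8 bears that hydrogen, the two methylene groups and C3, with a formal positive charge, and Cl5 is a chloride anion. So C3-N8 forms and C3-Cl5 breaks. The drawing shows an attack by a neutral amine on a chlorine-bearing heteroaryl carbon.

How high does the barrier lie, how far does the number move with the kind of energy, and how far with the zero of the count? For the answer, barriers start from the separate molecules, as gas-phase electronic energy, unless said otherwise. The source of energies and structures is OrbMol v2, which is a neural network potential. This step has a barrier of 13.5 kcal/mol, in electronic energy, above the isolated molecules. The barrier comes from one initial conformer.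

Next comes the free energy. The treatment of low modes after Grimme gives each vibration an entropy between that of a harmonic oscillator and that of a free rotor, closer to the rotor the softer the vibration, while zero-point energy and enthalpy stay harmonic. The same saddle point now carries a barrier of 28.1 kcal/mol, in free energy (298 K and 1 atm, low modes after Grimme), above the separated molecules. The barrier from the separate molecules rises by 14.6 kcal/mol when free energy takes the place of electronic energy.

Which zero serves for the substrate and the pyrrolidine: the two molecules apart, or the pair that they form? The pair gives a barrier of 21.3 kcal/mol, in electronic energy, above the partners' complex. Counting from the partners' complex instead of the separated molecules adds 7.8 kcal/mol to the electronic barrier. Beside it stands a barrier of 23.3 kcal/mol, in free energy, above the complex of both partners.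

Where does the step lead? The step has a -22.5 kcal/mol reaction energy, in electronic energy, between the path's two minima, where the products stay together as an ion pair (the zero here is the complex, not the separate molecules). The potential imitates ωB97M-V with def2-TZVPD. The energy of the saddle point was lowered by three tenths of a kcal/mol, to match DFT on like steps.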